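As drawn, `C[C:6](=[CH2:1])[N-:2][N+:4]#[C:7]c1cccc(C#N)c1>>C[C:6]1=[N:2][N:4]=[C:7](c2cccc(C#N)c2)[CH2:1]1` has a methylene end at C1, and at C7 a phenyl ring that carries a cyano group meta to C7.

The step drawn here, read from left to right, is a 1,5-electrocyclisation of an N-vinyl nitrile imine.

What is the molecule on the left? It is an open chain with a formal negative charge on N2 and a formal positive charge on N4. N2 is singly bonded to C6 and to N4, and N4 is triply bonded to C7. C6 carries a methyl group and is double-bonded to C1.

What is the molecule on the right? It is a five-membered ring of three carbons and two adjacent nitrogens, with no formal charge on any atom.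

Which bonds are new, and which are gone? C7-C1 forms, and it is the one new bond; no bond breaks outright. N2-C6 rises to a double bond, C6-C1 drops to a single bond, and C7-N4 changes from a triple bond to a double bond.

What surrounds C1 on the right? It has four single bonds: to C7, to C6 and to two hydrogens.

Reaction energies are differences between the reactant and the product, each at its lowest located minimum; electronic energies in the gas phase are used throughout; only the level of the energy changes: the geometries are those of B3LYP-D3(BJ)/def2-SVP.

This step's reaction energy reads -41.6 kcal/mol at B3LYP-D3(BJ)/def2-SVP and -53.5 kcal/mol at ωB97M-V/def2-TZVP, a shift of -11.9 kcal/mol.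

Over 133 counted steps of this class, the median shift is -11.2 kcal/mol, with eight of ten between -12.4 kcal/mol and -10.3 kcal/mol; this step is among those counted and lies inside that span.

Given a further step of the class, take 11.2 kcal/mol off its reaction energy at B3LYP-D3(BJ)/def2-SVP to estimate the one at ωB97M-V/def2-TZVP; the margin is 1.2 kcal/mol, as far as that span reaches from the median; the margin tells how well the one level can stand in for the other in this class, not how accurate either is.

Worked on this step, -41.6 kcal/mol less 11.2 kcal/mol makes -52.8 kcal/mol, where ωB97M-V/def2-TZVP gives -53.5 kcal/mol, a gap of 0.7 kcal/mol, inside the margin.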